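`C[CH:10]=[CH2:4].O=[CH:2][NH:12]O>>C[C@@H:10]([CH:2]=O)[CH2:4][NH:12]O` is the first reaction and `C/[C:1](N)=[N:8]\[CH:3]=[C:11](/C)O>>C[C:1]1(N)[N:8]=[CH:3][C:11]1(C)O` is the second reaction. Do the two barriers keep their order and their distance from each other on the way from electronic energy to free energy?

The first reaction brings an alkene and an amide to one product. The alkene `C[CH:10]=[CH2:4]` is propene. Its double bond joins C10, which bears the methyl group and one hydrogen, to the terminal methylene carbon C4. The amide `O=[CH:2][NH:12]O` is a formamide whose nitrogen carries a hydroxyl group. Its carbonyl carbon C2 holds the doubly bonded oxygen, one hydrogen and the nitrogen N12, and N12 holds one hydrogen and the hydroxyl oxygen. Read from left to right, the amide bond is opened and its two ends are placed on the two alkene carbons. N12-C2 breaks, C10-C2 forms and C4-N12 forms, while C10-C4 drops to a single bond. Two bonds form and one breaks. The reacting atoms C10, C4, N12 and C2 make up a ring of four atoms at the transition state. The product `C[C@@H:10]([CH:2]=O)[CH2:4][NH:12]O` is an open chain. C10 is now a stereocentre that bears the methyl group, the formyl group with C2, one hydrogen and the methylene carbon C4. C4 in turn carries N12 with its hydrogen and its hydroxyl group. The carbonyl oxygen stays on C2 throughout, so what was an amide carbonyl at the start is an aldehyde carbonyl at the end, and the nitrogen ends as a hydroxylamine nitrogen on a saturated carbon.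

The second reaction takes place within a chain. In `C/[C:1](N)=[N:8]\[CH:3]=[C:11](/C)O` four atoms stand in a row with two double bonds between them: C1, N8, C3 and C11. C1 bears a methyl group and an amino group and is doubly bonded to N8, which makes this end an amidine. N8 is singly bonded to C3, which carries one hydrogen. C3 is doubly bonded to C11, which bears a methyl group and a hydroxyl group, an enol end. The two ends of the row join: C11-C1 forms. Along the row, C1-N8 drops to a single bond, C3-N8 rises to a double bond, and C11-C3 drops to a single bond. One bond forms and none breaks. At the transition state the reacting atoms again make up a ring of four atoms. The product `C[C:1]1(N)[N:8]=[CH:3][C:11]1(C)O` keeps every substituent where it was. It is a ring of four members, three carbons and one nitrogen, with one carbon-nitrogen double bond inside it. The two carbons that have been joined are now saturated neighbours, one with methyl and amino groups, the other with methyl and hydroxyl groups.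

Side by side, the drawings show several common features. Both reactions form a carbon-carbon bond, both involve one nitrogen among four reacting atoms, and both pass through a four-atom ring of reacting atoms. They also part in several ways. The first reaction breaks a bond and ends in an open chain with a new stereocentre and a new carbon-nitrogen bond. The second reaction breaks none, shifts its double bonds and ends in a cycle. The substituents differ as well: a formyl group and a hydroxylamine unit in one case, amino, hydroxyl and two methyl groups in the other. On the count of molecules and on hydrogen, the first reaction starts from two molecules, the second reaction from one; in neither is a hydrogen among the atoms whose bonds form or break.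

How high does each barrier stand, and in which kind of energy? All barriers here stand at ωB97M-V/def2-TZVP on geometries from B3LYP-D3(BJ)/def2-SVP in the gas phase; the first reaction's barriers are counted from the separated molecules, the second's from the minimum at the reactant end of the path. Temperature 298.15 K; zero-point and thermal terms from the frequencies at B3LYP-D3(BJ)/def2-SVP. For the first reaction, in kcal/mol: 48.7 in electronic energy, 50.6 with zero-point energy, 49.4 as an enthalpy, 63.2 as a free energy (harmonic, 1 atm), 61.4 as a free energy (low modes after Grimme, 1 M). For the second reaction, in kcal/mol: 37.9 in electronic energy, 36.9 with zero-point energy, 36.4 as an enthalpy, 37.8 as a free energy (harmonic, 1 atm), 37.6 as a free energy (low modes after Grimme, 1 M).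

Which step from one kind of energy to the next moves each barrier most? According to the calculation, in both reactions the step that moves the barrier most is the entropy term: +13.8 kcal/mol in the first, +1.4 kcal/mol in the second. Set against each other, going from enthalpy to free energy (harmonic, 1 atm) moves the first reaction's barrier by +13.8 kcal/mol and the second reaction's by +1.4 kcal/mol: the first reaction's step is the higher by 12.4 kcal/mol. Where does each of these steps stand among other computed reactions with the same number of molecules at the start? +13.8 kcal/mol is the first reaction's step from enthalpy to free energy; the 1,311 computed reactions from two molecules have a median of +12.4 kcal/mol, with the first tenth at +10.4 kcal/mol and the last at +14.0 kcal/mol: it lies between the two tenths. +1.4 kcal/mol is the second reaction's step from enthalpy to free energy; the 7,019 computed reactions from one molecule have a median of +0.4 kcal/mol, with the first tenth at -0.7 kcal/mol and the last at +1.7 kcal/mol: it lies between the two tenths. What does the change of standard state do? From 1 atm to 1 M: the first reaction's free-energy barrier, in which two molecules become one saddle point, falls by 1.9 kcal/mol at 298.15 K (RT ln 24.46); the second reaction's, in which one species goes in, stays as it is. Back to the opening question on order and distance: the first reaction's barrier is the higher in both: by 10.8 kcal/mol in electronic energy and by 23.8 kcal/mol in free energy (low modes after Grimme, 1 M), a gap wider by 13.0 kcal/mol. As in 100 of 100 pairs of this kind, the reaction from two molecules has the higher step from enthalpy to free energy.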